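Start with the groups that sit on the reacting atoms, and read them off the reaction as drawn: `[CH3:9][OH:8].CC(C)/[CH:2]=[N:4]/C>>[CH2:9]=[O:8].CC(C)[CH2:2][NH:4]C`. On the left you have methanol, `CO`, and an imine, `C/N=C/C(C)C`. As drawn, from left to right, this step is an uncatalysed transfer of two hydrogens from an alcohol to an imine.

What does each molecule bring? In methanol, C9 carries three hydrogens, H9 among them, and is bonded to O8, which carries H8. There is no further carbon and no other group in this molecule. In the imine, C2 and N4 are joined by a double bond. C2 carries one hydrogen and an isopropyl group. N4 carries a methyl group. Which end of that double bond has a hydrogen on it? C2 does; N4 has none.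

Now the bonds. Where does each hydrogen end up? H9 starts on C9 and ends on C2, and H8 starts on O8 and ends on N4. Two bonds break, H9-C9 and O8-H8. Two bonds form, H9-C2 and H8-N4. And what happens between the heavy atoms? C9-O8 rises to a double bond, and C2-N4 drops to a single bond. The isopropyl group on C2 and the methyl group on N4 take part in none of these changes.

What stands on the right? You get formaldehyde, `[CH2:9]=[O:8]`, with its new carbon-oxygen double bond and two hydrogens left on C9, and a secondary amine, `C[NH:4][CH2:2]C(C)C`, where H9 is the second hydrogen on C2 and H8 is the new hydrogen on N4. Are any charges drawn? No atom in any of the four structures carries a formal charge.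

B3LYP-D3(BJ)/def2-SVP for energies, geometries and harmonic frequencies alike, ideal gases at 298.15 K and 1 atm each; in this class two molecules meet at the saddle point, and barriers count from the separated molecules. A Gibbs free energy of activation adds to the electronic barrier the changes in zero-point energy, thermal enthalpy and, times minus the temperature, entropy. This reaction's barrier: 19.3 kcal/mol in electronic energy, 30.0 kcal/mol in free energy; the correction is +10.7 kcal/mol. By itself the entropy term is +13.0 kcal/mol: two molecules that moved freely are one unit at the saddle point, and that motion is now vibration. Over 76 counted reactions of the class: a median of +10.6 kcal/mol, +10.0 kcal/mol to +12.3 kcal/mol for four in five; here it lies inside that range. Among these reactions a correction of +10.6 kcal/mol brought the electronic barrier to the one in free energy, within a margin of 1.7 kcal/mol, in at least four cases in five. Here: 29.9 kcal/mol by the sum, 30.0 kcal/mol by the calculation: 0.1 kcal/mol apart, inside the margin. With the geometries unchanged, a better level, ωB97M-V/def2-TZVP, gives this step an electronic barrier of 29.5 kcal/mol.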